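`CC[S:2][O:7][CH2:6][C:9]#[C:3]COC(C)=O`

The bonds to be made and broken are C3-S2, which forms, and C6-O7, which breaks, in `CC[S:2][O:7][CH2:6][C:9]#[C:3]COC(C)=O>>CC[S@@:2](=[O:7])[C:3](COC(C)=O)=[C:9]=[CH2:6]`. The step drawn here, read from left to right, is a [2,3]-sigmatropic rearrangement of a propargylic sulfenate to an allenyl sulfoxide. The reactant is an open chain. An ethyl group is attached to S2, and S2 has a single bond to O7. O7 carries the methylene carbon C6, and C6 is attached to C9, one carbon of the alkyne. The other alkyne carbon, C3, bears a methylene group that holds the acetate ester. The new bond joins S2 to this ester-bearing alkyne carbon, while C6 parts from O7. At the saddle point the reacting atoms S2, O7, C6, C9 and C3 form a ring of five atoms. The drawing also changes the bonds that remain between these atoms: O7-S2 rises to a double bond, C9-C6 rises to a double bond, and C3-C9 drops from a triple to a double bond. What is new in the product is the allene C3, C9, C6, with the sulfoxide sulfur S2 and the ester side chain on C3, two hydrogens on C6, and one configuration drawn at S2. Both barriers are electronic energies in the gas phase, counted from the reactant at its lowest located minimum, on geometries from B3LYP-D3(BJ)/def2-SVP. Between B3LYP/def2-SVP and B3LYP-D3(BJ)/def2-SVP this step's barrier moves by -4.1 kcal/mol: from 22.1 kcal/mol to 18.0 kcal/mol. For that change the class's median is -2.6 kcal/mol over 138 steps computed alike; eight of ten lie between -3.9 kcal/mol and -0.5 kcal/mol; this step lies under the lower end of that span. What carries over to a next step computed alike is the barrier at B3LYP/def2-SVP plus the class's median, with an allowance of 2.1 kcal/mol, as an estimate of the barrier at B3LYP-D3(BJ)/def2-SVP: for eight of ten or more of the counted steps the allowance was enough. Left as they are, this step's two barriers are 4.1 kcal/mol apart; the sum comes to 19.5 kcal/mol with the median, 1.5 kcal/mol away: within the allowance; that allowance is the span's longer side from the median: a step can lie beyond the end nearer the median and within the allowance. This step is one of the 138 steps counted.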